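Which molecules stand on the two sides of `FC(F)(F)[C:5]#[CH:2].c1ccc2c(c1)O[B:6]([Br:3])O2>>FC(F)(F)/[C:5](=[CH:2]/[B:6]1Oc2ccccc2O1)[Br:3]`, which bonds change between them, and where does this step stand in its class?

Two bonds have to be made, C2-B6 and C5-Br3, and one has to break, B6-Br3. The step drawn here, read from left to right, is a haloboration of an alkyne, boron and the halogen adding to one side over four centres. The four centres are C2, C5, B6 and Br3.

The alkyne on the left is `[CH:2]#[C:5]C(F)(F)F`, a chain of three carbons with a triple bond between C2 and C5. C2 is the terminal alkyne carbon and bears one hydrogen. C5 is the internal alkyne carbon and bears the trifluoromethyl group. The other reactant is `[Br:3][B:6]1Oc2ccccc2O1`. This molecule holds a five-membered ring of one boron atom, two oxygens and two neighbouring carbons of a benzene ring, and that ring is fused to the benzene ring. B6 stands between the two oxygens and carries Br3 as its third substituent.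

On the right stands one product, `FC(F)(F)/[C:5]([Br:3])=[CH:2]/[B:6]1Oc2ccccc2O1`, a trisubstituted alkene in which C2-C5 is drawn as a double bond. C2 bears its hydrogen and, through the new C2-B6 bond, the boron ring. Br3 passes from B6 to C5, which now carries Br3 and the trifluoromethyl group. The neighbours of B6 on the product side are the two oxygens and C2. Across the double bond, as drawn, B6 and Br3 stand cis, and the trifluoromethyl group stands trans to B6.

The two levels differ in how the energy is computed, not in the structures: the geometries are those of B3LYP-D3(BJ)/def2-SVP; reaction energies are differences between the separate, relaxed molecules of the two sides; electronic energies in the gas phase are used throughout. This step's reaction energy is -31.0 kcal/mol at B3LYP-D3(BJ)/def2-SVP and -27.2 kcal/mol at B3LYP-D3(BJ)/def2-TZVP: a shift of +3.8 kcal/mol. In this class, with 87 steps counted, the median shift is +3.3 kcal/mol and eight of ten fall between +2.4 kcal/mol and +4.2 kcal/mol; this step is among those counted and lies inside that span. For a further step in this class, add 3.3 kcal/mol to its reaction energy at B3LYP-D3(BJ)/def2-SVP to estimate the one at B3LYP-D3(BJ)/def2-TZVP, give or take 0.9 kcal/mol (how far that span reaches from its median); such a margin covers the move from one level to the other and says nothing of the error left at the second. On this step: -31.0 kcal/mol plus 3.3 kcal/mol gives -27.7 kcal/mol; at B3LYP-D3(BJ)/def2-TZVP the calculation gives -27.2 kcal/mol, a gap of 0.5 kcal/mol, inside the margin; taken over unchanged, the value at B3LYP-D3(BJ)/def2-SVP would lie 3.8 kcal/mol from the one at B3LYP-D3(BJ)/def2-TZVP.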